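In the reactant `N#Cc1cccc([C:1]#[N+:7][CH-:2][C:5](C(F)(F)F)=[O:8])c1`, the aryl ring with its cyano group stands on C1, and C1 is drawn with a triple bond to the positively charged N7. Next to N7 comes the negatively charged C2, and C2 is joined to C5, which carries the trifluoromethyl group and the carbonyl oxygen O8. The whole step reads `N#Cc1cccc([C:1]#[N+:7][CH-:2][C:5](C(F)(F)F)=[O:8])c1>>N#Cc1cccc(-[c:1]2[n:7][cH:2][c:5](C(F)(F)F)[o:8]2)c1`. The step drawn here, read from left to right, is a ring closure of a C-acyl nitrile ylide to an oxazole. C1-O8 is the new bond, and it closes a ring through N7, C2 and C5. C5-O8 drops to a single bond, C1-N7 drops to a double bond, and C2-C5 rises to a double bond. The product `N#Cc1cccc(-c2ncc(C(F)(F)F)o2)c1` holds a five-membered ring.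

How high is the saddle point between these two structures? From which starting point is that height counted, and how far does the number move with the level and the medium?

For the energies, unless something else is named, barriers are counted from the reactant at its lowest located minimum and given in electronic energy, in the gas phase, at ωB97M-V/def2-TZVP//B3LYP-D3(BJ)/def2-SVP. The calculation gives a barrier of 0.6 kcal/mol above the reactant at its lowest located minimum, in electronic energy at ωB97M-V/def2-TZVP//B3LYP-D3(BJ)/def2-SVP in the gas phase. One molecule closes on itself here, so no separated partners enter the count. The path has a starting point of its own, the minimum at its reactant end. From there the count comes to a barrier of 0.6 kcal/mol above the minimum at the reactant end of the path, in electronic energy at ωB97M-V/def2-TZVP//B3LYP-D3(BJ)/def2-SVP in the gas phase.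

The next question concerns the level, with the structures held as they are. With the saddle point and the minima on both sides kept as optimised at B3LYP-D3(BJ)/def2-SVP, the barrier in electronic energy above the reactant at its lowest located minimum in the gas phase comes to 1.2 kcal/mol at B3LYP-D3(BJ)/def2-SVP, 1.3 kcal/mol at PBE0-D3(BJ)/def2-SVP, 1.3 kcal/mol at ωB97X-D/def2-SVP, 1.6 kcal/mol at ωB97X-D/def2-TZVP and 0.6 kcal/mol at ωB97M-V/def2-TZVP. Shifts against the level of the geometries can be read one at a time. Going from B3LYP-D3(BJ)/def2-SVP to PBE0-D3(BJ)/def2-SVP//B3LYP-D3(BJ)/def2-SVP, in electronic energy in the gas phase, moves the barrier, counted from the reactant at its lowest located minimum, by 0.1 kcal/mol: the two values count as about the same. Likewise, going from B3LYP-D3(BJ)/def2-SVP to ωB97X-D/def2-SVP//B3LYP-D3(BJ)/def2-SVP, in electronic energy in the gas phase, moves the barrier, counted from the reactant at its lowest located minimum, by 0.1 kcal/mol: the two values count as about the same. In the third comparison, going from B3LYP-D3(BJ)/def2-SVP to ωB97X-D/def2-TZVP//B3LYP-D3(BJ)/def2-SVP, in electronic energy in the gas phase, moves the barrier, counted from the reactant at its lowest located minimum, by 0.4 kcal/mol: the two values count as about the same.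

The medium comes last, with two continuum models for each of two solvents. At B3LYP-D3(BJ)/def2-SVP, in electronic energy, a conductor-like polarizable continuum model of toluene in place of the gas phase raises the barrier, counted from the reactant at its lowest located minimum, by 1.1 kcal/mol. Beside this, at B3LYP-D3(BJ)/def2-SVP, in electronic energy, the SMD (solvation model based on density) continuum model of toluene in place of the gas phase raises the barrier, counted from the reactant at its lowest located minimum, by 1.3 kcal/mol. For the other solvent, at B3LYP-D3(BJ)/def2-SVP, in electronic energy, a conductor-like polarizable continuum model of acetonitrile in place of the gas phase raises the barrier, counted from the reactant at its lowest located minimum, by 2.0 kcal/mol. With its second model, at B3LYP-D3(BJ)/def2-SVP, in electronic energy, the SMD (solvation model based on density) continuum model of acetonitrile in place of the gas phase raises the barrier, counted from the reactant at its lowest located minimum, by 2.1 kcal/mol.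

Where does the step lead? The path has a reaction energy of -40.0 kcal/mol between the minima at the two ends of the path, in electronic energy at B3LYP-D3(BJ)/def2-SVP in the gas phase. It also has a reaction energy of -48.5 kcal/mol between the minima at the two ends of the path, in electronic energy at ωB97M-V/def2-TZVP//B3LYP-D3(BJ)/def2-SVP in the gas phase.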